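The step as drawn is `C[C:3](=[O:5])[CH-:9][N+:4]#[C:8]c1ccccc1Cl>>C[c:3]1[o:5][c:8](-c2ccccc2Cl)[n:4][cH:9]1`. A methyl group sits on C3, the carbonyl carbon, and O5 is its carbonyl oxygen. C3 is joined to C9, a carbon with one hydrogen and a formal negative charge. C9 is joined to N4, which bears the formal positive charge. N4 is triply bonded to C8, and C8 carries an aryl ring with a chlorine beside the point of attachment.

The step drawn here, read from left to right, is a ring closure of a C-acyl nitrile ylide to an oxazole.

The product holds a five-membered ring with one oxygen and one nitrogen in it. One bond forms: C8-O5 joins the carbonyl oxygen to the carbon that bears the aryl ring. No bond is drawn as breaking. The rest is a change of bond type: C3-O5 drops to a single bond, C9-C3 rises to a double bond, and C8-N4 is drawn triple on the left and double in the ring on the right.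

That drawing leaves the path open, and each open point needs its own number. How far apart are C8 and O5 at the transition state? The optimised structure shows C8-O5 at 2.49 Å at the transition state, and next comes C8-O5 at 1.37 Å at the product end of the path.

A distance alone does not say how much bonding exists there. Bond orders are Wiberg bond orders in the IAO basis and charges are IAO charges, at B3LYP-D3(BJ)/def2-SVP. What has the new bond achieved at that separation? The calculation finds a C8-O5 bond order of 0.17 at the transition state, and C8-O5 has made 11% of its change in bond order. And what of the three bonds that change type? The computed structure has a C9-C3 bond order of 1.23, a C8-N4 bond order of 2.20 and a C3-O5 bond order of 1.61. Where, then, does this structure lie between the two ends? This is an early transition state.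

Do the two atoms of the new bond carry opposite signs from the outset, and does that alter on the way up? Computed charges give O5 with a charge of -0.50 e at the reactant end of the path and C8 with a charge of 0.17 e. Next to these stand O5 with a charge of -0.49 e at the transition state and C8 with a charge of 0.21 e.

Only the energy remains to be asked about. Barriers are counted from the minimum at the reactant end of the path; unless something else is named they are given in electronic energy, in the gas phase, at PBE0-D3(BJ)/def2-TZVP//B3LYP-D3(BJ)/def2-SVP. How high is the climb to this structure? The calculation gives a barrier of 1.4 kcal/mol in electronic energy above the minimum at the reactant end of the path at PBE0-D3(BJ)/def2-TZVP//B3LYP-D3(BJ)/def2-SVP in the gas phase. And where does the step end? The computed path closes with a -41.3 kcal/mol reaction energy in electronic energy between the minima at the two ends of the path at PBE0-D3(BJ)/def2-TZVP//B3LYP-D3(BJ)/def2-SVP in the gas phase.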